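Which bonds change in `Cl[C:1]#[N+:3][O-:4].CO[C:8]1=[CH:2]C(=O)CCC1>>CO[C@@:8]12CCCC(=O)[C@@H:2]1[O:4][N:3]=[C:1]2Cl`, and how high is the barrier?

Start with the bonds. C1-C8 and O4-C2 are the two bonds that have to be made, and as drawn no bond breaks outright. C1-N3 drops from a triple bond to a double bond, and C8-C2 drops to a single bond. O4-N3 is drawn as a single bond on both sides of the arrow.

Now look at the two partners. The first is a nitrile oxide, a chain of chlorine, C1, N3 and O4, with a formal plus charge on N3 and a formal minus charge on O4. C1 and O4 are the ends of the reacting chain, and these are the atoms that take on new partners. The other molecule is a six-membered carbon ring holding a ketone, with a methoxy group on C8 and a hydrogen on C2. C8 and C2 are the two ends of its alkene, and C2 stands next to the ketone carbon.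

Match the ends as the product is drawn: C1 goes to C8, the carbon with the methoxy group, and O4 goes to C2, the carbon next to the ketone. Chlorine stays on C1, the methoxy group stays on C8, C2 keeps its hydrogen, and the ketone is untouched. In the product the chain C1, N3, O4 is tied to C8 and C2, so a new ring is fused to the old one at C8-C2. The formal charges on N3 and O4 are gone. C8 and C2 each carry four different substituents in the product, so the step makes two stereocentres. At the saddle point the reacting atoms C1, N3, O4, C2 and C8 form a ring of five atoms. That structure is the one the barrier belongs to.

No structure was relaxed in a solvent: each number there rests on single points at the gas-phase geometries and is set against the gas phase; energies are electronic, at B3LYP-D3(BJ)/def2-SVP, the barrier counted from the complex of the two partners; 0.5 kcal/mol or less counts as about the same. For the step as drawn, the calculation gives a barrier of 16.3 kcal/mol in the gas phase. With the conductor-like model, acetonitrile raises the barrier by 1.9 kcal/mol; toluene raises it by 1.0 kcal/mol. With SMD, acetonitrile raises the barrier by 1.4 kcal/mol; toluene raises it by 1.0 kcal/mol. For each solvent the two continuum models, the conductor-like one and SMD, give barriers within 0.5 kcal/mol of each other. Charges are IAO charges. The labelled atoms are C1, which bears the chlorine, N3 and O4 of the nitrile oxide, and the alkene carbons C8, which bears the methoxy group, and C2; at them C1-C8 and O4-C2 form, C1-N3 drops to a double bond, C8-C2 drops to a single bond, and O4-N3 is drawn single on both sides. At the transition state the labelled atoms bear 0.35 e less charge, signs aside, than at the reactant end of the path. Take 100 steps computed alike whose labelled atoms bear over 0.10 e less charge, signs aside, at the transition state: acetonitrile in the conductor-like model lowers the barrier in 30 of them, leaves it about the same in 35 and raises it in 35; this step is among the 35 with the higher barrier; in SMD acetonitrile raises this step's barrier.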